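Start with the drawing, and with what sits on the reacting atoms: `Clc1ccc([N:2]=[N+:1]=[N-:7])cc1.CO/[CH:3]=[CH:9]/C#N>>CO[C@H:3]1[N:2](c2ccc(Cl)cc2)[N:1]=[N:7][C@@H:9]1C#N`. N2 carries the chlorophenyl ring, C3 carries the methoxy group and C9 carries the cyano group. Each of the two carbons also bears one hydrogen. N7 is the end of the nitrogen chain and has no substituent, and N1 stands in the middle with the formal positive charge. Partner A is `[N-:7]=[N+:1]=[N:2]c1ccc(Cl)cc1`, which bears N1, N2 and N7, and partner B is `CO/[CH:3]=[CH:9]/C#N`, which bears C3 and C9.

The step drawn here, read from left to right, is a 1,3-dipolar cycloaddition of an azide to an alkene.

What has to change? Two bonds form, N2-C3 and N7-C9. The double bond C3-C9 drops to a single bond, and so does N2-N1. N7-N1 is drawn double on both sides. The product is a five-membered ring, with the methoxy group and the cyano group on neighbouring carbons.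

Now you have some open questions. How far has each new bond come at the saddle point? Which partner gives electrons? What does it cost to bend each partner into shape? And how high is the climb?

Take the geometry. The optimised saddle point has lengths of 2.09 Å for N2-C3 and 2.12 Å for N7-C9 at the transition state. For comparison, the finished ring has N2-C3 at 1.46 Å at the product end of the path and N7-C9 at 1.50 Å.

How far along are the new bonds? By bond order is meant the Wiberg bond order in the IAO basis, by charge the IAO charge, at B3LYP-D3(BJ)/def2-SVP. The bond order of N2-C3 at the transition state, 0.34, and that of N7-C9, 0.39, are about the same. On average the two forming bonds stand at 38% of their change in bond order at the transition state. The pair of new bonds comes with a synchronicity of 0.95 at the transition state. And the bonds inside the partners? The same structure has N2-N1 with a bond order of 1.38 at the transition state, C3-C9 with a bond order of 1.34 and N7-N1 with a bond order of 2.06.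

How many stages does the path have? The path runs in one stage. Where on it does the saddle point lie? This is an early transition state.

Which way does charge flow? In the calculation, partner B has given up 0.08 e of charge at the transition state, and partner A has taken up 0.08 e of charge at the transition state.

Now you can turn to energies. The setting, unless another is named: electronic energy, ωB97M-V/def2-TZVP//B3LYP-D3(BJ)/def2-SVP, the gas phase, with a barrier measured from the complex of the two partners. What does the bending cost? The electronic distortion energy of partner B at B3LYP-D3(BJ)/def2-SVP in the gas phase, 10.5 kcal/mol, is smaller than that of partner A, 24.9 kcal/mol. Once bent, the two partners meet with an electronic interaction energy of -19.6 kcal/mol between the two distorted partners at the transition state at B3LYP-D3(BJ)/def2-SVP in the gas phase.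

How high is the climb? The calculation gives a 28.2 kcal/mol barrier above the complex of the two partners, in electronic energy at ωB97M-V/def2-TZVP//B3LYP-D3(BJ)/def2-SVP in the gas phase. And where does the step end? Its end point comes with a reaction energy of -16.7 kcal/mol between the minima at the two ends of the path, in electronic energy at ωB97M-V/def2-TZVP//B3LYP-D3(BJ)/def2-SVP in the gas phase.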